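Begin with the groups that sit next to the metal, and keep the whole step in view as you do: `[Ni:5]([Cl:2])([CH2:1][CH2:3]c1c(O)ccc(c1)[C@@H]1[C@H](c2ccccc2O1)CO)<-[P:4](C(C)C)(C(C)C)C(C)C>>[NiH:5]<-1([Cl:2])(<-[CH2:1]=[CH:3]1c1cc([C@@H]2[C@@H](CO)c3c(O2)cccc3)ccc1O)<-[P:4](C(C)C)(C(C)C)C(C)C`. The ligands on Ni5 at the start include triisopropylphosphine and chloride. The remaining group on Ni5 is the carbon chain that starts at C1. C1 is bonded to C3, and C3 carries H3 and a phenol ring. The hydroxyl of that ring sits on the ring carbon next to the one bonded to C3. Further along the same ring you find a dihydrobenzofuran: a five-membered ring with an oxygen in it, fused to a benzene ring and bearing a hydroxymethyl group. All of this lies well out along the chain, with no bond from it to Ni5.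

The step is a beta-hydride elimination at nickel. How do you read the end of the drawing? An arrow in the drawing shows a ligand atom that lends electrons to the metal, and arrows from neighbouring carbons stand for one side-on hold. And which atoms take part? As the drawing has it, Ni5-H3 forms while C3-H3 breaks; C3 joins Ni5 as part of the bound alkene. The phenol ring stays on C3 throughout, and the dihydrobenzofuran stays on the phenol ring. Both energies and geometries were computed with the neural network potential OrbMol v2.

Now ask what the drawing leaves open. Where is H3 at the start? It is not drawn, but at the start H3 and C3 are already held by Ni5, an agostic contact. Which groups stand across the metal from each other? At the start C1 stands across Ni5 from P4, at the end the former H3 from Cl2, and no rearranged form was examined.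

Next, let the lengths tell you the shape. At the start C3-H3 comes to 1.24 Å, and at the start Ni5-C3 is 2.11 Å. What happens on the way to the metal hydride? Ni5-H3 goes from 1.60 Å through 1.44 Å at the saddle point to 1.43 Å. What about the carbons? Ni5-C1 passes from 1.89 Å at the start to 2.00 Å at the saddle. At the saddle point C1-C3 stands at 1.40 Å; it is 1.47 Å at the start and 1.36 Å at the end. And the other ligands? Ni5-P4 is 2.27 Å at the start, 2.20 Å at the saddle and 2.16 Å at the end, and Ni5-Cl2 reads 2.23 Å in the transition state, against 2.18 Å at the start and 2.25 Å at the end. How far has C3-H3 stretched at the saddle point? No length is given for C3-H3 at the saddle, where the method is less sure.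

Turn now to the energies. OrbMol v2 was fitted to ωB97M-V/def2-TZVPD, and a small network taught at this level on similar steps corrected the electronic energies. Which spin state applies? The complex was taken as a singlet throughout. The zero is the starting minimum, with gas-phase electronic energy. What does the step cost you? It takes a climb of 2.6 kcal/mol to the saddle point. The barrier comes from one starting conformer. Where does it finish? The second minimum sits 1.0 kcal/mol above the first. How firm is all this? In one direction, forward or back, the barrier lies near the error of the method. Zero-point energy is left out of the electronic energies, and a hydrogen moves in this step. Counting zero-point energy, less than one kcal/mol is left of the reverse barrier. The remaining steps of the cycle were not calculated.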